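Let me read the structures before anything else. I take the ring: `CO[c:8]1[cH:2][cH:4]o[cH:5]1`. It is a five-membered ring with one oxygen, and that oxygen links C4 and C5. The methoxy group sits on C8. C8 is bonded to C5 and to C2. C4 has C2 beside it, and C2 carries only hydrogen. Now the partner: `COC(=O)C[CH:6]=[O:1]`. C6 is the aldehyde carbon, double-bonded to O1. C6 also carries a methylene group, and that methylene group is joined to the ester group. The product is `COC(=O)C[C@H:6]1[C@@H:4]2O[C@@H:5]([C:8](OC)=[CH:2]2)[O:1]1`.

I hold the two sides against each other. C4-C6 forms. C5-O1 forms. C6-O1 drops to a single bond. C2-C8 rises to a double bond, and the methoxy group stays on C8. C4-C2 and C8-C5 each drop to a single bond. That settles the atoms.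

As drawn, from left to right, this step is a hetero-Diels-Alder reaction of a diene with a heterodienophile.

Now I fix where the structures come from. The saddle point and the minima on both sides were optimised at B3LYP-D3(BJ)/def2-SVP, in the gas phase. The saddle point is endo, and its reacting atoms form a ring of six atoms. Every other level here is a single point on those geometries. I have three questions. How high is the barrier at each level? Where does the reaction energy land at each level? How far does each barrier stand from the one at the level of the geometry?

I settle my convention: unless something else is named, barriers are counted from the separated molecules and given in electronic energy, in the gas phase, at B3LYP-D3(BJ)/def2-SVP. I begin with the level that found the geometry, where the calculation gives a barrier of 16.9 kcal/mol in electronic energy above the separated molecules at B3LYP-D3(BJ)/def2-SVP in the gas phase. I take the first single point and write down a barrier of 17.9 kcal/mol in electronic energy above the separated molecules at M06-2X/6-31G(d)//B3LYP-D3(BJ)/def2-SVP in the gas phase. The second single point brings a barrier of 17.9 kcal/mol in electronic energy above the separated molecules at PBE0-D3(BJ)/def2-TZVP//B3LYP-D3(BJ)/def2-SVP in the gas phase. I move to the third, with a barrier of 21.7 kcal/mol in electronic energy above the separated molecules at ωB97X-D/6-311+G(d,p)//B3LYP-D3(BJ)/def2-SVP in the gas phase. The fourth gives a barrier of 23.6 kcal/mol in electronic energy above the separated molecules at ωB97X-D/def2-TZVP//B3LYP-D3(BJ)/def2-SVP in the gas phase.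

Now the product end of the step, level by level in the same order. I start with a reaction energy that comes to -1.3 kcal/mol in electronic energy between the separate, relaxed molecules of the two sides at B3LYP-D3(BJ)/def2-SVP in the gas phase. The first single point gives a reaction energy that comes to -8.2 kcal/mol in electronic energy between the separate, relaxed molecules of the two sides at M06-2X/6-31G(d)//B3LYP-D3(BJ)/def2-SVP in the gas phase. The second brings a reaction energy that comes to -4.4 kcal/mol in electronic energy between the separate, relaxed molecules of the two sides at PBE0-D3(BJ)/def2-TZVP//B3LYP-D3(BJ)/def2-SVP in the gas phase. The third gives a reaction energy that comes to -1.5 kcal/mol in electronic energy between the separate, relaxed molecules of the two sides at ωB97X-D/6-311+G(d,p)//B3LYP-D3(BJ)/def2-SVP in the gas phase. The fourth brings a reaction energy that comes to 0.1 kcal/mol in electronic energy between the separate, relaxed molecules of the two sides at ωB97X-D/def2-TZVP//B3LYP-D3(BJ)/def2-SVP in the gas phase.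

That leaves my third question, and I take the differences in the same order of levels.

With B3LYP-D3(BJ)/def2-SVP as the reference, ωB97X-D/6-311+G(d,p)//B3LYP-D3(BJ)/def2-SVP gives a barrier, counted from the separated molecules, that is 4.8 kcal/mol higher, in electronic energy in the gas phase.

With B3LYP-D3(BJ)/def2-SVP as the reference, ωB97X-D/def2-TZVP//B3LYP-D3(BJ)/def2-SVP gives a barrier, counted from the separated molecules, that is 6.7 kcal/mol higher, in electronic energy in the gas phase. Outside that comparison, ωB97M-V/def2-TZVP, which benchmarks usually find more accurate, gives this step a reaction energy of -4.0 kcal/mol on the same geometries. In electronic energy the step is therefore downhill, not uphill.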